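Which bonds change in `COC[CH2:6][CH2:9][S@:8](C)=[O:1]>>COC[CH:6]=[CH2:9].C[S:8][OH:1]`, and how high is the barrier of this step? As drawn, from left to right, this step is a sulfoxide syn elimination. H6-O1 forms, H6-C6 breaks and C9-S8 breaks, and C6-C9 rises to a double bond. H6 passes from C6 to O1. The reactant `COC[CH2:6][CH2:9][S@:8](C)=[O:1]` is a sulfoxide: S8 carries a methyl group, a doubly bonded O1, and C9 of a three-carbon chain that ends in a methoxy group. S8 is drawn as a stereocentre. C9 is a methylene group joined to S8 and C6. C6 carries H6, a second hydrogen, and the methylene group that bears the methoxy oxygen. The product `[CH2:9]=[CH:6]COC` is allyl methyl ether, with C9 as its terminal methylene group. In the product `C[S:8][OH:1]`, S8 bears the methyl group and a singly bonded O1, and O1 bears the former H6. Barriers are heights above the reactant at its lowest located minimum; the barriers told here are electronic energies, all at B3LYP-D3(BJ)/def2-SVP; the geometries are those optimised in the gas phase, and a solvent model enters by single-point energies on them. For this step the calculation gives a barrier of 27.6 kcal/mol in a conductor-like polarizable continuum model of acetonitrile and of 26.6 kcal/mol in the SMD (solvation model based on density) continuum model of acetonitrile, and the shift is -1.0 kcal/mol. With 96 steps of this class counted, the shifts centre on a median of -0.8 kcal/mol, with eight of ten inside -1.0 kcal/mol to -0.4 kcal/mol; this step belongs to those counted and lies at the lower edge of that span. When a further step of the class is taken up, the barrier in the conductor-like model of acetonitrile less 0.8 kcal/mol serves as the estimate of the one in the SMD model of acetonitrile, in most cases within 0.4 kcal/mol, the span's greatest distance from the median; such a margin leaves each model's own error aside. This step's barrier by the rule is 27.6 kcal/mol less 0.8 kcal/mol, which is 26.8 kcal/mol; the barrier computed in the SMD model of acetonitrile is 26.6 kcal/mol, and that leaves 0.2 kcal/mol, inside the margin; the barrier in the conductor-like model of acetonitrile, left as it is, lies 1.0 kcal/mol from the value computed in the SMD model of acetonitrile.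

How often such an estimate holds was counted on some computed cases of the class; for further cases it may hold less often.

On the same geometries the more reliable ωB97M-V/def2-TZVP puts this step's gas-phase barrier 12.5 kcal/mol higher than B3LYP-D3(BJ)/def2-SVP does.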